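`COC(=O)[N:9]=[N+:3]=[N-:6].CCO[CH:8]=[C:2](C)C`

Start with what sits on the reacting atoms: an ester group on N9 at one end of the azide, an ethoxy group on C8 of the double bond, and two methyl groups on C2 right beside it. Here is the step as drawn: `COC(=O)[N:9]=[N+:3]=[N-:6].CCO[CH:8]=[C:2](C)C>>CCO[C@H:8]1[N:6]=[N:3][N:9](C(=O)OC)[C:2]1(C)C`. What must change? Two bonds form, N9-C2 and N6-C8, and C2-C8 and N3-N9 each drop to a single bond. You can count the product ring yourself: C8, N6, N3, N9 and C2 make five atoms. As drawn, from left to right, this step is a 1,3-dipolar cycloaddition of an azide to an alkene.

What would you expect from the drawings alone? The forecaster reasoned that the ester group on N9 would lower the empty orbital of the azide and that the ethoxy group on C8 would raise the filled orbital of the alkene. That match should bring the barrier below that of an unactivated azide and alkene. The two methyl groups on C2 should push it back up against the ester group on N9. For the reaction energy, the forecaster thought that trading the carbon-carbon pi bond for two new sigma bonds would be strongly downhill. The quaternary carbon beside the acylated nitrogen should temper that.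

So how high is the barrier? First fix the convention: unless something else is named, barriers are counted from the separated molecules and given in electronic energy, in the gas phase, at ωB97M-V/def2-TZVP//B3LYP-D3(BJ)/def2-SVP. For this step the calculation arrives at a barrier of 21.8 kcal/mol above the separated molecules, in electronic energy at ωB97M-V/def2-TZVP//B3LYP-D3(BJ)/def2-SVP in the gas phase. The blind forecast of 17.0 kcal/mol for the barrier in electronic energy above the separated molecules at ωB97M-V/def2-TZVP//B3LYP-D3(BJ)/def2-SVP in the gas phase came out 4.8 kcal/mol too low.

Now walk up the kinds of energy, one at a time. The first stop is a barrier of 22.6 kcal/mol above the separated molecules, in electronic energy with zero-point energy at ωB97M-V/def2-TZVP//B3LYP-D3(BJ)/def2-SVP in the gas phase. Next comes a barrier of 22.2 kcal/mol above the separated molecules, in enthalpy at ωB97M-V/def2-TZVP//B3LYP-D3(BJ)/def2-SVP in the gas phase. Then you reach a barrier of 35.0 kcal/mol above the separated molecules, in free energy (harmonic, 1 atm) at ωB97M-V/def2-TZVP//B3LYP-D3(BJ)/def2-SVP in the gas phase.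

What about the soft vibrations? The treatment of low modes after Grimme gives each vibration an entropy between that of a harmonic oscillator and that of a free rotor, closer to the rotor the softer the vibration, while zero-point energy and enthalpy stay harmonic. That treatment yields a barrier of 36.2 kcal/mol above the separated molecules, in free energy (low modes after Grimme, 1 atm) at ωB97M-V/def2-TZVP//B3LYP-D3(BJ)/def2-SVP in the gas phase. Change the standard state and you have a barrier of 33.1 kcal/mol above the separated molecules, in free energy (harmonic, 1 M) at ωB97M-V/def2-TZVP//B3LYP-D3(BJ)/def2-SVP in the gas phase. The low-mode counterpart is a barrier of 34.3 kcal/mol above the separated molecules, in free energy (low modes after Grimme, 1 M) at ωB97M-V/def2-TZVP//B3LYP-D3(BJ)/def2-SVP in the gas phase.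

From where do you count, though? Your two partners can also start from the complex they form, and that zero brings a barrier of 28.0 kcal/mol above the complex of the two partners, in electronic energy at ωB97M-V/def2-TZVP//B3LYP-D3(BJ)/def2-SVP in the gas phase. How far apart do the two zeros lie? Counted from the complex of the two partners the barrier in electronic energy at B3LYP-D3(BJ)/def2-SVP in the gas phase is 9.4 kcal/mol higher than counted from the separated molecules. The depth of the complex is no sharp number here: in a double-zeta basis close partners borrow each other's basis functions, and that lowers both the complex and the transition state by a few kcal/mol against the separated molecules.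

Where does the step lead? The two sides show a reaction energy that comes to -33.1 kcal/mol between the separate, relaxed molecules of the two sides, in electronic energy at ωB97M-V/def2-TZVP//B3LYP-D3(BJ)/def2-SVP in the gas phase. The path shows a reaction energy that comes to -25.8 kcal/mol between the minima at the two ends of the path, in electronic energy at ωB97M-V/def2-TZVP//B3LYP-D3(BJ)/def2-SVP in the gas phase. The same path also shows a reaction energy that comes to -19.8 kcal/mol between the minima at the two ends of the path, in electronic energy at B3LYP-D3(BJ)/def2-SVP in the gas phase. The blind forecast of -29.0 kcal/mol for the reaction energy in electronic energy between the separate, relaxed molecules of the two sides at ωB97M-V/def2-TZVP//B3LYP-D3(BJ)/def2-SVP in the gas phase came out 4.1 kcal/mol too high.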